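The bonds to be made and broken in `CN(C)C(=O)[C:4]1([N+:7](=[O:3])[O-:6])CCCC[CH2:8]1>>CN(C)C(=O)[C:4]1=[CH:8]CCCC1.[N:7](=[O:3])[OH:6]` are three: H8-O6 forms, while H8-C8 and C4-N7 break. As drawn, from left to right, this step is a five-centre loss of nitrous acid from a nitroalkane. The reactant has a saturated six-membered carbon ring. C4 is a ring carbon with no hydrogen, and it bears the nitro group through N7 and the dimethylamide group through the carbonyl carbon. Its ring neighbour C8 is a methylene carbon, and H8 is one of its two hydrogens. Within the nitro group, N7 carries the formal positive charge and O6 the formal negative charge. C8-C4 rises to a double bond. One product is a cyclohexene, whose new double bond joins C4, with the dimethylamide group as its one substituent, to C8, which now bears one hydrogen. The other product is nitrous acid, in which O6 bears the former H8 and neither N7 nor O6 has a formal charge. Barriers from the reactant at its lowest located minimum, in electronic energy, in the gas phase, on geometries optimised at B3LYP-D3(BJ)/def2-SVP. From B3LYP-D3(BJ)/def2-SVP to B3LYP-D3(BJ)/def2-TZVP this step's barrier goes from 49.3 kcal/mol to 46.8 kcal/mol: by -2.5 kcal/mol. In its class 94 steps are computed alike, median move -1.6 kcal/mol; eight of ten moves range from -2.5 kcal/mol to -0.7 kcal/mol: this step lies at the lower edge of that span. The class's median added to the barrier at B3LYP-D3(BJ)/def2-SVP estimates the barrier at B3LYP-D3(BJ)/def2-TZVP for a next step computed alike, 0.9 kcal/mol being the allowance: in eight of ten cases or more a counted step stayed within the allowance. The bare distance between this step's two barriers is 2.5 kcal/mol; the sum with the median, 47.7 kcal/mol, is 0.9 kcal/mol off, within the allowance. This step belongs to the 94 steps counted.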